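One bond has to be made and one broken in `C[C:5](C)=[N+:2](c1ccc(Cl)cc1)[BH3-:8]>>C[CH:5](C)[N:2](c1ccc(Cl)cc1)[BH2:8]`: H8-C5 forms and B8-H8 breaks, the hydrogen H8 passing from boron to carbon inside a single molecule. The reactant is an overall neutral molecule with two formal charges, in which a borane unit is joined through boron to the nitrogen of an imine. N2 carries the positive charge and has a double bond to C5, a single bond to B8 and a bond to a phenyl ring. That ring has six carbons, and a chlorine sits on the carbon opposite the one bonded to N2. B8 carries the negative charge and three hydrogens, H8 among them, and no other group. C5 bears two methyl groups and no hydrogen. B8 and C5 are both bonded to N2, so H8 travels between two neighbours of the same nitrogen. As H8 arrives, C5-N2 drops to a single bond. The product has no formal charges: C5 now bears the former H8 as its fourth substituent, and B8 has two hydrogens.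

This reaction's class has a card (a summary in numbers, counted over reactions of one class), which rests on 57 reactions of our own computing; each is, as drawn, a hydride shift from boron to carbon in the Lewis adduct of a borane and an imine; all of them start from the adduct of borane, dimethylborane, or another borane with a hydrogen on boron, and the N-methylimine of cyclobutanone, an imine of formaldehyde, an imine of acetone, or an N-methyl ketimine with two identical carbon groups on the imine carbon, and have their barrier counted from that adduct, not from the free reactants. All energies here are electronic, at ωB97M-V/def2-TZVP//B3LYP-D3(BJ)/def2-SVP in the gas phase, and a barrier is measured from the minimum at the reactant end of the path. Eight of ten barriers of the card lie between 20.9 kcal/mol and 28.8 kcal/mol; the median is 25.1 kcal/mol. The card checks itself: one member is left out and estimated by the median of the rest, and so each in turn; the mean miss is 2.6 kcal/mol, and for 49% of the members the estimate comes within two kcal/mol. This reaction's own estimate, made without it, is 25.0 kcal/mol. For this reaction the calculation gives a barrier of 25.4 kcal/mol. Against the card's middle eight tenths this barrier lies inside the span. The estimate came out 0.4 kcal/mol too low, a miss smaller than the card's mean error of 2.6 kcal/mol. At the saddle point, for H8-C5 eight of ten of the card's reactions have 1.88 Å to 1.99 Å, the card estimates 1.92 Å, and the calculation gives 1.96 Å; for B8-H8 eight of ten of the card's reactions have 1.25 Å to 1.27 Å, the card estimates 1.26 Å, and the calculation gives 1.25 Å.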